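In `O=C1CC[N+:9](=[CH2:7])[N-:3]1.CC(=O)OC[C:2]#[C:8]C>>CC(=O)OC[C:2]1=[C:8](C)[CH2:7][N:9]2CCC(=O)[N:3]21`, two bonds have to be made, C7-C8 and N3-C2, and the drawing marks none as broken. The step drawn here, read from left to right, is a 1,3-dipolar cycloaddition of an azomethine imine to an alkyne. The azomethine imine `[CH2:7]=[N+:9]1CCC(=O)[N-:3]1` is built on a five-membered ring that contains the nitrogen atoms N3 and N9, a carbonyl carbon and two methylene carbons. N3 carries the formal negative charge and is bonded to N9 and to the carbonyl carbon. N9 carries the formal positive charge and, beyond its two ring bonds, has a double bond to C7, a methylene carbon outside the ring. The alkyne `C[C:8]#[C:2]COC(C)=O` is an open chain with its triple bond between C2 and C8. C2 bears a methylene group linked to the oxygen of an acetate ester, and C8 bears a methyl group. Neither alkyne carbon carries a hydrogen. C7 becomes bonded to C8, the carbon with the methyl group, and N3 to C2, the carbon with the ester-bearing chain. C7-N9 drops to a single bond, and C8-C2 changes from a triple to a double bond. The product `CC(=O)OC[C:2]1=[C:8](C)[CH2:7][N:9]2CCC(=O)[N:3]12` contains a new five-membered ring made of C2, C8, C7, N9 and N3, which shares both nitrogen atoms with the original ring, and N3 and N9 now carry no formal charge. Both barriers start from the separated molecules; B3LYP-D3(BJ)/def2-SVP, gas phase, is the level of geometries, harmonic frequencies and energies alike; in this class two molecules meet at the saddle point. The energy that vibrations keep at absolute zero, the zero-point energy, differs between starting point and saddle point: that difference is added to the electronic barrier. This step's barrier goes from 2.0 kcal/mol in electronic energy to 3.7 kcal/mol with zero-point energy: by +1.7 kcal/mol. The corrections of 392 counted steps of the class have a median of +1.0 kcal/mol; four fifths lie from +0.7 kcal/mol to +1.4 kcal/mol; the step told here lies over that range. On a further step of the class add 1.0 kcal/mol to the electronic barrier and keep a margin of 0.4 kcal/mol: that held in at least four of five counted steps. This step's own sum, 3.0 kcal/mol, misses the computed 3.7 kcal/mol by 0.7 kcal/mol: outside the margin.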